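How far apart do two kinds of calculation put the barrier of this step, and what do I allow for on a next step of its kind?

Let us start at the reacting atoms of `CC[C+]([CH:9]=[CH2:1])/[CH:7]=[CH:3]/F>>CCC1=[CH:7][C@@H:3](F)[CH2:1][CH+:9]1`. A fluorine and one hydrogen sit on C3, and an ethyl group sits on the cationic carbon, which stands next to both C7 and C9. The step drawn here, read from left to right, is a 4 pi electrocyclic ring closure of a pentadienyl cation.

Now take the reactant piece by piece. The open cation `[CH2:1]=[CH:9][C+](/[CH:7]=[CH:3]/F)CC` has a chain of five carbons: C1, C9, the cationic carbon, C7 and C3. A double bond lies on each side of the charged centre. On one side, the double bond joins C9 and C1. C9 carries one hydrogen, and C1 is a methylene end with two hydrogens and no other group. On the other side, the double bond joins C7 and C3. C7 carries one hydrogen, and C3 is the fluorine-bearing end of the chain.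

The two ends of the chain are the atoms that meet. The new bond C1-C3 forms and closes a five-membered ring. C1-C9 drops to a single bond, and C7-C3 drops to a single bond.

In the product `CCC1=[CH:7][C@@H:3](F)[CH2:1][CH+:9]1`, the ring holds a double bond between C7 and the ethyl-bearing carbon, and the formal positive charge stands on C9. C1 is now a ring methylene, C3 is a new stereocentre bearing fluorine and hydrogen, and the ethyl group stands outside the ring.

Barriers from the reactant at its lowest located minimum, in electronic energy, in the gas phase, on geometries optimised at B3LYP-D3(BJ)/def2-SVP. The barrier of this step: 10.7 kcal/mol at M06-2X/def2-TZVP; 9.5 kcal/mol at ωB97M-V/def2-TZVP; the move, -1.2 kcal/mol. In its class, 188 steps computed alike, the same change comes to -1.2 kcal/mol in the median and to between -1.7 kcal/mol and -0.8 kcal/mol in eight of ten: this step lies inside that span. The barrier at M06-2X/def2-TZVP with the class's median added came within 0.5 kcal/mol of the barrier at ωB97M-V/def2-TZVP in eight of ten or more of these steps: allow for as much on a next step of the class. On this step itself 10.7 kcal/mol with the median added gives 9.5 kcal/mol, 0.0 kcal/mol from the 9.5 kcal/mol at ωB97M-V/def2-TZVP: within that allowance; with nothing added the two barriers lie 1.2 kcal/mol apart; this step is one of the 188 steps counted.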